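How high is the barrier of this step, and which of its several numbers should I quote?

Start with the drawing, and read it slowly: `C=C[N:1]=[N+:8]=[N-:7].COC(=O)C[C:5]#[CH:9]>>C=C[n:1]1[n:8][n:7][cH:9][c:5]1CC(=O)OC`. N1 carries the vinyl group and begins the azide chain, which runs on through N8 to N7 at its free end. C5 is the inner carbon of the triple bond and bears the methylene that leads to the ester group. C9 is the terminal carbon and bears a hydrogen. N1-C5 forms and N7-C9 forms. The product holds a five-membered ring.

The step drawn here, read from left to right, is a 1,3-dipolar cycloaddition of an azide to an alkyne.

Looking only at these structures, the forecaster reasoned that the methylene would insulate the triple bond from the ester group. It thought that the vinyl group would lower the reactivity of the azide somewhat. It reasoned that both partners would be close to unactivated. It expected the neighbouring ring substituents on N1 and C5 to raise the barrier slightly. The forecaster concluded that the barrier would stand above those of activated partners. The forecaster reasoned that the two new bonds and the stable ring would carry the step downhill.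

Now we need a convention for the numbers: unless the sentence names something else, read every energy as electronic energy at ωB97M-V/def2-TZVP on geometries from B3LYP-D3(BJ)/def2-SVP in the gas phase and every barrier as measured from the separated molecules. On that footing the calculation finds an 18.3 kcal/mol barrier above the separated molecules, in electronic energy at ωB97M-V/def2-TZVP//B3LYP-D3(BJ)/def2-SVP in the gas phase.

The blind forecast of 26.0 kcal/mol for the barrier in electronic energy above the separated molecules at ωB97M-V/def2-TZVP//B3LYP-D3(BJ)/def2-SVP in the gas phase turned out 7.7 kcal/mol too high.

That is one honest answer to your question, and we can now change the kind of energy, one term at a time. Zero-point energy is the energy that every molecule keeps in its vibrations even in their lowest state. With that term included, the saddle point shows a 19.4 kcal/mol barrier above the separated molecules, in electronic energy with zero-point energy at ωB97M-V/def2-TZVP//B3LYP-D3(BJ)/def2-SVP in the gas phase. Enthalpy comes next, with an 18.9 kcal/mol barrier above the separated molecules, in enthalpy at ωB97M-V/def2-TZVP//B3LYP-D3(BJ)/def2-SVP in the gas phase. Turning to free energy, we meet a 31.9 kcal/mol barrier above the separated molecules, in free energy (harmonic, 1 atm) at ωB97M-V/def2-TZVP//B3LYP-D3(BJ)/def2-SVP in the gas phase. Treating the low modes after Grimme brings a 32.7 kcal/mol barrier above the separated molecules, in free energy (low modes after Grimme, 1 atm) at ωB97M-V/def2-TZVP//B3LYP-D3(BJ)/def2-SVP in the gas phase. Changing the standard state leads to a 30.0 kcal/mol barrier above the separated molecules, in free energy (harmonic, 1 M) at ωB97M-V/def2-TZVP//B3LYP-D3(BJ)/def2-SVP in the gas phase. Its counterpart with the Grimme treatment is a 30.8 kcal/mol barrier above the separated molecules, in free energy (low modes after Grimme, 1 M) at ωB97M-V/def2-TZVP//B3LYP-D3(BJ)/def2-SVP in the gas phase.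

So much for the kind of energy; the other choice is where the count starts. The two partners also form a complex at the reactant end of the path, and that minimum is a starting point of its own. Counted from there, the calculation has a 24.5 kcal/mol barrier above the complex of the two partners, in electronic energy at ωB97M-V/def2-TZVP//B3LYP-D3(BJ)/def2-SVP in the gas phase. The same start in free energy yields a 26.7 kcal/mol barrier above the complex of the two partners, in free energy (harmonic, 1 M) at ωB97M-V/def2-TZVP//B3LYP-D3(BJ)/def2-SVP in the gas phase.

Last, look at where the step leads. The path ends with a reaction energy that comes to -67.1 kcal/mol between the minima at the two ends of the path, in electronic energy at ωB97M-V/def2-TZVP//B3LYP-D3(BJ)/def2-SVP in the gas phase. The step also shows a reaction energy that comes to -65.7 kcal/mol between the minima at the two ends of the path, in electronic energy at B3LYP-D3(BJ)/def2-SVP in the gas phase. The two sides show a reaction energy that comes to -73.2 kcal/mol between the separate, relaxed molecules of the two sides, in electronic energy at ωB97M-V/def2-TZVP//B3LYP-D3(BJ)/def2-SVP in the gas phase.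

The blind forecast of -60.0 kcal/mol for the reaction energy in electronic energy between the separate, relaxed molecules of the two sides at ωB97M-V/def2-TZVP//B3LYP-D3(BJ)/def2-SVP in the gas phase turned out 13.2 kcal/mol too high.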